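`CC[C:7]#[N+:5][O-:6].CO/[CH:4]=[CH:2]/C=O`

Five atoms make up the ring in which the bonds change: C7, N5 and O6 from one molecule, C2 and C4 from the other. The three-atom unit belongs to `CC[C:7]#[N+:5][O-:6]`, in which C7 is triply bonded to N5 and N5 is singly bonded to O6, with a formal positive charge on N5 and a formal negative charge on O6. An ethyl group is the one substituent on C7, and O6 is a terminal atom that carries nothing else. The other two ring atoms come from `CO/[CH:4]=[CH:2]/C=O`, whose C2 and C4 are joined by an (E) double bond. Each of these two carbons bears one hydrogen. C4 also carries a methoxy group through its oxygen, and C2 carries a formyl group.

In the one step drawn, C7-C2 forms and O6-C4 forms, while C7-N5 drops to a double bond and C2-C4 drops to a single bond. The carbon with the formyl group is thus joined to the carbon of the three-atom unit, and the carbon with the methoxy group is joined to its oxygen. The formal charges are gone in the product, `CC[C:7]1=[N:5][O:6][C@H:4](OC)[C@H:2]1C=O`, and no atom of either molecule is lost. Its five-membered ring runs from C7 through N5, O6, C4 and C2 and back to C7. The ethyl group stays on C7, which is now doubly bonded to N5. The methoxy group stays on C4, which therefore bears two oxygens, O6 in the ring and the methoxy oxygen outside it. The formyl group stays on C2, the ring carbon between C7 and C4, so it has the ethyl-bearing carbon on one side and the methoxy-bearing carbon on the other. C2 and C4 each keep their hydrogen and are drawn as stereocentres.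

As drawn, this reaction is a 1,3-dipolar cycloaddition of a nitrile oxide to an alkene; a card of that class is counted over 40 such reactions that we have computed ourselves, each with a path that joins its two ends; all of them pair a nitrile oxide with an (E)-1,2-disubstituted alkene, come from parent structures in which the group on the nitrile oxide's carbon and the (E) group on the beta carbon of the enal are varied, and have 9 to 11 non-hydrogen atoms in all. At ωB97M-V/def2-TZVP//B3LYP-D3(BJ)/def2-SVP in the gas phase, all energies are electronic; a barrier counts from the separated molecules. On the card the middle eight tenths of the barriers run from 8.7 kcal/mol to 16.8 kcal/mol, around a median of 11.9 kcal/mol. Tried on its own members, each left out in turn, the median of the others misses the calculated barrier by 2.6 kcal/mol on the mean; 45% of these estimates lie within two kcal/mol. Left out in its turn, this reaction is given 11.9 kcal/mol. Computed for this reaction itself, the barrier is 10.3 kcal/mol. That lies inside the span of the card's middle eight tenths. The estimate missed by 1.6 kcal/mol, too high; that is smaller than the card's mean error of 2.6 kcal/mol. At the saddle point, for C7-C2 eight of ten of the card's reactions have 2.07 Å to 2.26 Å, the card estimates 2.17 Å, and the calculation gives 2.17 Å; for O6-C4 eight of ten of the card's reactions have 2.21 Å to 2.47 Å, the card estimates 2.35 Å, and the calculation gives 2.26 Å. Judged by how far the bond changes have come, the transition state is early.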